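`O[O-:4].CC(C)[CH2:7][S+:1](C)C`

Start with the salt. Sulfur S1 carries a formal positive charge and three carbon groups: two methyl groups and the methylene carbon C7. C7 holds two hydrogens and is joined on its other side to a branched carbon, which bears two methyl groups of its own. The other reactant has just two heavy atoms. O4 carries the formal negative charge and is bonded to a second oxygen, and that oxygen holds a hydrogen. The reaction as drawn is `O[O-:4].CC(C)[CH2:7][S+:1](C)C>>CC(C)[CH2:7][O:4]O.C[S:1]C`. As drawn, from left to right, this step is a bimolecular nucleophilic substitution at an onium salt by an anion. Comparing the two sides, O4-C7 forms and C7-S1 breaks. Both of these bonds meet at C7, so that is the carbon to keep an eye on. On the right, S1 keeps its two methyl groups and stands as a neutral sulfide. C7 keeps its two hydrogens and its branched neighbour, and now carries the oxygen pair, with the oxygen-oxygen bond and the hydrogen on the outer oxygen unchanged as drawn. The plus on S1 and the minus on O4 are both gone, so neither product carries a formal charge.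

For the numbers that come next, the level is B3LYP-D3(BJ)/ma-def2-SVP (with p functions on hydrogen) in a conductor-like polarizable continuum model of acetonitrile, the energies are given in electronic energy and a barrier is counted from the complex of the two partners, unless something else is named; the geometries were optimised in that medium too. Charges are IAO charges and bond orders are Wiberg bond orders in the IAO basis. Along the path the bonds change in one stage. The atoms to watch along the path are O4, C7 and S1. In the calculation, 1% into the stretch of the path in which the bonds change, the electronic energy at B3LYP-D3(BJ)/ma-def2-SVP (with p functions on hydrogen) in a conductor-like polarizable continuum model of acetonitrile stands at 8.8 kcal/mol above the complex of the two partners; O4-C7 is 2.54 Å long (bond order 0.06), C7-S1 is 1.93 Å long (0.87).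

Where does the transition state lie? 33% of the stretch of the path in which the bonds change lies before the transition state. What do O4-C7 and C7-S1 look like at that point? In the calculation, 33% into the stretch of the path in which the bonds change, the electronic energy at B3LYP-D3(BJ)/ma-def2-SVP (with p functions on hydrogen) in a conductor-like polarizable continuum model of acetonitrile stands at 13.9 kcal/mol above the complex of the two partners; O4-C7 is 2.21 Å long (bond order 0.27), C7-S1 is 2.23 Å long (0.56). How far have the two bonds come in bond order there? The two forming and breaking bonds have made 34% of their change in bond order at the transition state, on average: by that measure (under 40% early, over 60% late) it is early; where it lies on the way, in per cent of the stretch, is another measure. And how high is the transition state? The calculation gives a barrier that comes to 13.9 kcal/mol above the complex of the two partners, in electronic energy at B3LYP-D3(BJ)/ma-def2-SVP (with p functions on hydrogen) in a conductor-like polarizable continuum model of acetonitrile. Beside it stands a barrier that comes to 17.1 kcal/mol above the complex of the two partners, in electronic energy at ωB97M-V/def2-TZVP//B3LYP-D3(BJ)/ma-def2-SVP (with p functions on hydrogen) in a conductor-like polarizable continuum model of acetonitrile.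

Now back to O4-C7 and C7-S1 on the far side of the transition state. On the computed path, 49% into the stretch of the path in which the bonds change, the electronic energy at B3LYP-D3(BJ)/ma-def2-SVP (with p functions on hydrogen) in a conductor-like polarizable continuum model of acetonitrile stands at 11.6 kcal/mol above the complex of the two partners; O4-C7 is 2.05 Å long (bond order 0.44), C7-S1 is 2.38 Å long (0.37). The point at 49% of that stretch is not the path's end: its energy stands 41.9 kcal/mol above the minimum at the product end of the path. The calculation assigns the step a reaction energy that comes to -30.3 kcal/mol between the minima at the two ends of the path, in electronic energy at B3LYP-D3(BJ)/ma-def2-SVP (with p functions on hydrogen) in a conductor-like polarizable continuum model of acetonitrile.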